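A: In `CC(=O)[C@@H:3]([CH2:1]c1ccccc1)[O:4][CH:8]=[O:7]`, C3 carries the acetyl group, a hydrogen and the formate oxygen O4. C1, next door, is a methylene end bearing the phenyl ring. O4 is joined to the formyl carbon C8, and C8 also carries the carbonyl oxygen O7.

B: And the other drawing, `CC(=O)[C@H](Cc1ccccc1)OC=O`?

A: The same connections, with the opposite sense at C3. The two drawings are mirror images, and either enantiomer can take either path. The bonds that change are the same on both paths. For the Z-alkene path the reaction runs `CC(=O)[C@@H:3]([CH2:1]c1ccccc1)[O:4][CH:8]=[O:7]>>CC(=O)/[CH:3]=[CH:1]\c1ccccc1.[O:4]=[CH:8][OH:7]`.

B: Which bonds are those, in words?

A: H1-O7 forms, H1-C1 breaks and C3-O4 breaks. C1-C3 rises to a double bond, O4-C8 rises to a double bond, and C8-O7 drops to a single bond. At the transition state the reacting atoms form a ring of six atoms, and the acetyl carbonyl group is s-cis to the forming C1-C3 double bond on both paths.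

B: Then where does the fork lie?

A: In the alkene that is left. One path leaves the Z-alkene `CC(=O)/C=C\c1ccccc1`, the other the E-alkene `CC(=O)/C=C/c1ccccc1`, and both release `O=CO`. The phenyl ring and the acetyl group stand on the same side of the new double bond in the first and on opposite sides in the second.

B: What would one expect from the structures alone?

A: The forecaster reasoned that any difference would have to come from the transition states. The forecaster pictured the forming C1-C3 bond forcing the substituents on both carbons toward a common plane. On the way to the Z-alkene the phenyl ring and the acetyl group would be driven toward each other and would cost repulsive energy. The ring might also have to twist out of conjugation to make room. On the way to the E-alkene the two groups should stay anti and apart, with the conjugation fully available. The forecaster expected that the E-alkene path would have the lower barrier, and it also guessed a size for the gap. The level is ωB97M-V/def2-TZVP//B3LYP-D3(BJ)/def2-SVP in the gas phase and the energies are given in electronic energy, unless something else is named; a barrier is counted from the reactant at its lowest located minimum. As for the two barriers in the calculation, the blind forecast that the E-alkene path would have the lower barrier holds: the barrier in electronic energy above the reactant at its lowest located minimum at ωB97M-V/def2-TZVP//B3LYP-D3(BJ)/def2-SVP in the gas phase on the Z-alkene path, 57.5 kcal/mol, is higher than that on the E-alkene path, 51.3 kcal/mol. The blind forecast of 3.0 kcal/mol for the gap by which the E-alkene path would lie below the other, both barriers taken in electronic energy above the reactant at its lowest located minimum at ωB97M-V/def2-TZVP//B3LYP-D3(BJ)/def2-SVP in the gas phase, came out 3.2 kcal/mol too small.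

B: How do the two paths stand, then?

A: The E-alkene path is favoured over the Z-alkene path, of the paths computed, and the barrier in electronic energy above the reactant at its lowest located minimum at ωB97M-V/def2-TZVP//B3LYP-D3(BJ)/def2-SVP in the gas phase of the E-alkene path lies 6.2 kcal/mol below that of the Z-alkene path.

B: Now the saddle points. How far has each bond come?

A: The bond orders are of Wiberg's kind, in the IAO basis, at B3LYP-D3(BJ)/def2-SVP. The transition state is central in both paths. H1-O7 stands at 39% of its change in bond order at the Z-alkene transition state, and C3-O4 stands at 64% of its change in bond order. At the Z-alkene transition state, C3-O4 is further along than H1-O7.

B: And on the E-alkene path?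

A: There, H1-O7 stands at 46% of its change in bond order at the E-alkene transition state, and C3-O4 stands at 59% of its change in bond order. H1-C1 and H1-O7 are about equally far along at the E-alkene transition state.

B: Set side by side, what differs between the two transition states?

A: For the bond that O7 makes to the migrating hydrogen, the share of its change in bond order that H1-O7 has made at the Z-alkene transition state, 39%, is smaller than that at the E-alkene transition state, 46%. Taking all the bonds at once, the synchronicity at the Z-alkene transition state, 0.86, is smaller than that at the E-alkene transition state, 0.93.

B: And what do they share?

A: The two paths are about the same in the mean share of their change in bond order that the three forming and breaking bonds have made and the share of its change in bond order that H1-C1 has made, all at the transition state.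

B: What of the two sides of the reaction, with the molecules apart?

A: The reaction energy in electronic energy between the separate, relaxed molecules of the two sides at ωB97M-V/def2-TZVP//B3LYP-D3(BJ)/def2-SVP in the gas phase on the Z-alkene path, 19.3 kcal/mol, is higher than that on the E-alkene path, 13.9 kcal/mol.

B: And the barriers at the level used for the geometries?

A: There, the barrier in electronic energy above the reactant at its lowest located minimum at B3LYP-D3(BJ)/def2-SVP in the gas phase on the E-alkene path, 45.3 kcal/mol, is lower than that on the Z-alkene path, 51.1 kcal/mol.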